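Let us start with what is drawn on the board. Here is one member, `COC(=O)C[C:4](=[O:8])[SiH3:5]>>COC(=O)C[C:4][O:8][SiH3:5]`, and here is the other, `c1coc([C:4](=[O:8])[SiH3:5])n1>>c1coc([C:4][O:8][SiH3:5])n1`. In each, C4 carries a double bond to O8 and a single bond to Si5, the silicon of the silyl group. The third substituent on C4 is the one thing we vary: a (methoxycarbonyl)methyl group in one member, an oxazol-2-yl group in the other. The varied group therefore stands directly on a reacting atom, the atom from which Si5 departs. Reading the drawings across the arrow, Si5-C4 breaks, Si5-O8 forms and C4-O8 drops to a single bond. C4 ends up with two neighbours, as a carbene.

The forecaster reasoned that whatever helps a carbene at C4 should help this barrier. It expected the methylene of the (methoxycarbonyl)methyl group to offer C4 only a saturated neighbour. The ester beyond it would add a slight penalty. The forecaster argued that the oxazol-2-yl ring would donate into the empty orbital developing at C4. The conjugation given up from the reactant would offset only part of that help. The forecaster concluded that the oxazol-2-yl member would have the lower barrier, and it guessed a figure for the gap.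

What follows is electronic energy at ωB97M-V/def2-TZVP on geometries from B3LYP-D3(BJ)/def2-SVP in the gas phase wherever nothing else is named, with each barrier counted from the reactant at its lowest located minimum. The blind forecast that the oxazol-2-yl member would have the lower barrier does not hold: the barrier in electronic energy above the reactant at its lowest located minimum at ωB97M-V/def2-TZVP//B3LYP-D3(BJ)/def2-SVP in the gas phase for the (methoxycarbonyl)methyl member, 32.3 kcal/mol, is lower than that for the oxazol-2-yl member, 33.5 kcal/mol. On the size of the gap, the blind forecast of 3.0 kcal/mol for the gap by which the oxazol-2-yl member would lie below the other, both barriers taken in electronic energy above the reactant at its lowest located minimum at ωB97M-V/def2-TZVP//B3LYP-D3(BJ)/def2-SVP in the gas phase, came out 4.2 kcal/mol too large. Setting member against member, the barrier in electronic energy above the reactant at its lowest located minimum at ωB97M-V/def2-TZVP//B3LYP-D3(BJ)/def2-SVP in the gas phase of the (methoxycarbonyl)methyl member lies 1.2 kcal/mol below that of the oxazol-2-yl member.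

Now we go to the two transition states, and the charges are IAO charges and the bond orders are of Wiberg's kind, in the IAO basis, at B3LYP-D3(BJ)/def2-SVP. The group stands on C4. The bond to ask about next is Si5-C4. The share of its change in bond order that Si5-C4 has made at the transition state of the (methoxycarbonyl)methyl member, 50%, is larger than that at the transition state of the oxazol-2-yl member, 43%. At the other end of the moving silyl group we look at Si5-O8. The share of its change in bond order that Si5-O8 has made at the transition state of the oxazol-2-yl member, 55%, is smaller than that at the transition state of the (methoxycarbonyl)methyl member, 62%. As for the place of the saddle point along the path, the transition state is central in both members.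

We turn to the atom that bears the group, C4, where the charge on C4 at the transition state of the oxazol-2-yl member, 0.01 e, is more negative than that at the transition state of the (methoxycarbonyl)methyl member, 0.07 e. For the remaining reacting atoms, the two members are about the same in the charge on Si5 and the charge on O8, all at the transition state.

At the end of the step, the reaction energy in electronic energy between the separate, relaxed molecules of the two sides at ωB97M-V/def2-TZVP//B3LYP-D3(BJ)/def2-SVP in the gas phase for the oxazol-2-yl member, 28.7 kcal/mol, and that for the (methoxycarbonyl)methyl member, 29.1 kcal/mol, are about the same. We close by putting the two barriers on the board once again: the barrier in electronic energy above the reactant at its lowest located minimum at B3LYP-D3(BJ)/def2-SVP in the gas phase for the oxazol-2-yl member, 39.4 kcal/mol, and that for the (methoxycarbonyl)methyl member, 39.4 kcal/mol, are about the same.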